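Which bonds change in `O=C(c1cccc(-[c:4]2[n:5][s:6][c:3](=O)[o:1]2)c1)C(F)(F)F>>O=C(c1cccc([C:4]#[N+:5][S-:6])c1)C(F)(F)F.O=[C:3]=[O:1]`, and what barrier does this step carry?

As drawn, from left to right, this step is a loss of carbon dioxide from a 1,3,4-oxathiazol-2-one to a nitrile sulfide.

Two bonds have to break, C4-O1 and S6-C3, and no bond has to be made between atoms that stand apart in the reactant; two further bonds, C4-N5 and C3-O1, change their order. The reactant holds a five-membered ring. Going round it, the atoms are O1, C3, S6, N5 and C4, and C4 closes back onto O1. C3 stands between O1 and S6 and carries a carbonyl oxygen outside the ring. S6 stands between C3 and N5 and bears no further group. N5 stands between S6 and C4 and also bears no further group. C4 carries a benzene ring. On that benzene ring, meta to the five-membered ring, stands a trifluoroacetyl group, a ketone whose carbonyl carbon bears a trifluoromethyl group; it lies outside the reacting atoms and appears unchanged in the product.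

Breaking C4-O1 and S6-C3 cuts the ring at two places and divides it into two fragments. One fragment keeps C4, N5 and S6 on the benzene ring as an open chain. As drawn, C4-N5, a double bond in the ring, is a triple bond here; N5 bears a formal positive charge, and S6, now terminal and bonded to N5 alone, bears a formal negative charge. In the other fragment, C3-O1 rises to a double bond, and C3 bears two double bonds to oxygen.

Electronic energies in the gas phase, barriers from the reactant at its lowest located minimum; both levels on geometries from B3LYP-D3(BJ)/def2-SVP. Between M06-2X/def2-TZVP and ωB97M-V/def2-TZVP this step's barrier moves by +1.2 kcal/mol: from 41.7 kcal/mol to 42.9 kcal/mol. Over 170 steps of the class, computed alike, that change has a median of +1.1 kcal/mol; its middle eight tenths run from +0.7 kcal/mol to +1.2 kcal/mol: this step lies at the upper edge of that span. A next step of this class computed alike: its barrier at M06-2X/def2-TZVP plus the class's median, give or take 0.4 kcal/mol, is what to expect at ωB97M-V/def2-TZVP: it held in eight of ten or more of these steps. On this step itself 41.7 kcal/mol with the median added gives 42.8 kcal/mol, 0.1 kcal/mol from the 42.9 kcal/mol at ωB97M-V/def2-TZVP: within that allowance; with nothing added the two barriers lie 1.2 kcal/mol apart; this step is one of the 170 steps counted.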